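`FC(F)c1ccc[n:4][c:7]1[N:6]=[N+:5]=[N-:8]>>FC(F)c1ccc[n:4]2[n:8][n:5][n:6][c:7]12`

`C[Si](C)(C)Cc1ccc[n:4][c:7]1[N:6]=[N+:5]=[N-:8]>>C[Si](C)(C)Cc1ccc[n:4]2[c:7]1[n:6][n:5][n:8]2`

Taken from left to right as drawn, each of the two reactions is an azide-tetrazole ring closure.

Notes to self: one group is the single change between the two structures. The difluoromethyl member carries a difluoromethyl group, a carbon with two fluorines and a hydrogen, where the (trimethylsilyl)methyl member carries a (trimethylsilyl)methyl group, a methylene whose carbon is bonded to a silicon with three methyl groups. On the left-hand side, each member is a pyridine with an azide chain on C7, the ring carbon bonded to ring nitrogen N4: C7 holds N6, N6 holds N5, N5 holds N8, with a formal plus on N5 and a formal minus on N8. On the right-hand side, each member is one fused bicycle with no formal charges: the six-membered ring shares the N4-C7 edge with a five-membered tetrazole ring made of N4, N8, N5, N6 and C7. In both members the new bond is N4-N8, and it closes that ring. No bond is gone as drawn. C7-N6, single on the left, gains double-bond character on the right. The changed group is bonded to neither C7 nor N4. On both sides it sits on the ring carbon next to C7, across C7 from N4.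

Only the level changes; the reaction energies stay electronic and in the gas phase; at neither level is a structure relaxed again: reactants and products stand as optimised at B3LYP-D3(BJ)/def2-SVP; one definition serves both members: right-hand side less left-hand side, taken between the reactant and the product, each at its lowest located minimum; two reaction energies within 1.0 kcal/mol of each other are too close to call; otherwise the more negative one is named as the lower.

The difluoromethyl member's reaction energy at B3LYP/def2-SVP amounts to 2.3 kcal/mol, the (trimethylsilyl)methyl member's to -0.5 kcal/mol: the (trimethylsilyl)methyl member is lower in reaction energy by 2.8 kcal/mol.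

Taken at B3LYP-D3(BJ)/def2-SVP, the reaction energy is 1.8 kcal/mol in the difluoromethyl member's case and -0.9 kcal/mol in the (trimethylsilyl)methyl member's; the (trimethylsilyl)methyl member's reaction energy is the lower of the two, by 2.7 kcal/mol.

On paper, the (trimethylsilyl)methyl member's reaction forwards and the difluoromethyl member's backwards add up to an exchange, whose energy is the (trimethylsilyl)methyl member's reaction energy less the difluoromethyl member's.

The shifts from B3LYP/def2-SVP to B3LYP-D3(BJ)/def2-SVP are -0.5 kcal/mol (the difluoromethyl member) and -0.4 kcal/mol (the (trimethylsilyl)methyl member); the difference reads -2.8 kcal/mol at B3LYP/def2-SVP and -2.7 kcal/mol at B3LYP-D3(BJ)/def2-SVP and so changes by 0.1 kcal/mol.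

For this class the count runs over 447 pairs, which draw on 391 reactions: 0.1 kcal/mol is the median size of a difference's change, 0.7 kcal/mol that of a reaction energy's shift; in eight pairs out of ten the change is 0.1 kcal/mol or less; 166 pairs can be ranked at B3LYP/def2-SVP, and at B3LYP-D3(BJ)/def2-SVP the ranking is unchanged in 159, reversed in none and lost, as too close, in 7; this pair is one of the pairs counted for the class.

If a pair is a new one of this class, no correction is applied: the difference at B3LYP/def2-SVP is taken over at B3LYP-D3(BJ)/def2-SVP, and eight times out of ten that misses by 0.1 kcal/mol or less; the ranking is kept in 159 of 166 ranked pairs; single reaction energies are shifted at least twice as much, 0.7 kcal/mol against 0.1 kcal/mol in the median; the 0.1 kcal/mol reflects how the differences scatter, not how accurate either level is.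

Carried over unchanged, this pair's difference would be off by 0.1 kcal/mol, within the 0.1 kcal/mol allowed; and the (trimethylsilyl)methyl member keeps the lower reaction energy from B3LYP/def2-SVP to B3LYP-D3(BJ)/def2-SVP.

How often such an estimate holds was counted on some computed cases of the class; for further cases it may hold less often.

With the geometries unchanged, a better level, ωB97M-V/def2-TZVP, gives reaction energies of -3.8 kcal/mol for the difluoromethyl member and -6.6 kcal/mol for the (trimethylsilyl)methyl member. In electronic energy the step for the difluoromethyl member is therefore downhill, not uphill.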